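Which bonds change when `c1cc(ccc1NC(=O)c1occc1)C(/[CH:2]=[CH:7]/c1ncccc1)=O.[CH:4]1[CH:3]=[CH:1]C[CH:5]=1>>N(c1ccc(cc1)C(=O)[C@H:2]1[C@@H:7]([C@@H:5]2[CH:4]=[CH:3][C@H:1]1C2)c1ncccc1)C(=O)c1occc1` goes from left to right, and how high is the barrier?

Let us begin with the bonds. C7-C5 forms and C2-C1 forms, and each joins the substrate to the cyclopentadiene. C2-C7 turns into a single bond. C5-C4 turns into a single bond, C3-C1 becomes a single bond, and C4-C3 becomes double. In the product these atoms make up a new ring, and the methylene carbon of the cyclopentadiene bridges C5 and C1.

The drawing shows a Diels-Alder reaction.

Now look at what sits on the reacting atoms. C2 carries the ketone carbonyl group, whose other side is a benzene ring with an amide link to a furan ring. C7 carries the pyridine ring. C5 and C1 each carry a hydrogen and the methylene carbon. The two ends of the substrate's alkene differ, and that raises a question. At the transition state, which of the new bonds is the shorter? Both geometries and energies were obtained with OrbMol v2, which is a neural network potential. The potential mimics ωB97M-V/def2-TZVPD. Energies and geometries both carry a correction from a small network trained on like steps at the potential's target DFT level.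

C2-C1 in the transition structure, 2.24 Å, is longer than C7-C5, 2.17 Å. How long are these bonds once formed? The calculation yields C7-C5 at 1.57 Å at the product end and C2-C1 measuring 1.58 Å at the path's product end.

Wiberg bond orders and charges are those of GFN2-xTB. How much bond do the new contacts carry at the transition state? The transition state shows a C7-C5 bond order of 0.33 at the transition state and a C2-C1 bond order of 0.29. What about the bonds that were drawn before the reaction? The substrate's alkene shows a C2-C7 bond order of 1.41. The ring of the cyclopentadiene shows a C5-C4 bond order of 1.44, a C4-C3 bond order of 1.41 and a C3-C1 bond order of 1.46.

Which molecule gives electrons to the other? In the calculation, the cyclopentadiene has given up electron density at the transition state, and the substrate has taken up electron density at the saddle point.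

That leaves your question about the height. Barriers count from the isolated molecules, in gas-phase electronic energy. This step has a barrier that comes to 10.6 kcal/mol. For the product side, the computation gives a reaction energy that comes to -28.2 kcal/mol between the separate, relaxed molecules of both sides. The barrier belongs to a single initial conformer. The carbonyl group on the alkene lies away from the diene (exo), and the other approach is not told here.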